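How does `N#C[C@H:2]1[C:9](=O)[CH:1]=[C:8]1Oc1ccccc1>>N#C/[CH:2]=[C:8](\Oc1ccccc1)[CH:1]=[C:9]=O` get from the ring to the open chain, and how high is the barrier on the way?

Start with the bonds. C9-C2 breaks, and nothing new is joined anywhere: no atom comes in, none leaves, and reactant and product are isomers. The other three changes are changes of order. C9-C1 rises to a double bond, C8-C2 rises to a double bond, and C1-C8 drops to a single bond.

Now walk round the four-membered ring as drawn. C2 carries a hydrogen and the cyano group, and it is the one stereocentre. C9 is the carbonyl carbon, joined to C2 and C1. C1 carries a hydrogen and is doubly bonded to C8. C8 carries the phenoxy group and closes the ring back to C2. So the bond that breaks joins the carbonyl carbon to the carbon with the cyano group, and it stands opposite the ring's carbon-carbon double bond.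

Keep track of the electrons with arrows. The pair in C9-C2 moves over to C2-C8, and the double-bond pair of C1-C8 moves over to C9-C1. The four carbons stay linked in one chain.

Read along that chain in the product. C2 carries the cyano group and is doubly bonded to C8, C8 carries the phenoxy group and is singly bonded to C1, and C9 at the ketene end is doubly bonded to both C1 and its oxygen. C2 is a stereocentre in the reactant and a doubly bonded carbon in the product. The product as drawn has the cyano group and the phenoxy group cis across C2-C8, with the ketene arm trans to the cyano group. The phenyl ring takes part in none of these bond changes.

Now to the height of the saddle point between these two structures.

Each number in a solvent rests on single points at the gas-phase geometries, in electronic energy at B3LYP-D3(BJ)/def2-SVP, and is set against the gas phase; the barrier is counted from the minimum at the reactant end of the path; up to 0.5 kcal/mol counts as about the same. The calculation finds a barrier of 14.5 kcal/mol in the gas phase for this ring opening. In acetonitrile the conductor-like model raises the barrier by 0.8 kcal/mol and SMD raises it by 1.2 kcal/mol. In toluene the conductor-like model raises the barrier by 0.5 kcal/mol and SMD raises it by 1.0 kcal/mol: the first counts as about the same as in the gas phase. Acetonitrile and toluene leave the barrier about where the other does, 0.3 kcal/mol apart, both in the conductor-like model. By charge is meant the IAO charge. The labelled atoms are C2 with the cyano group, the carbonyl carbon C9, C1 with its hydrogen, and C8 with the phenoxy group; at them C9-C2 breaks, C9-C1 and C8-C2 rise to double bonds, and C1-C8 drops to a single bond. At the transition state the labelled atoms bear 0.24 e more charge, signs aside, than at the reactant end of the path. Of every 100 steps computed alike whose labelled atoms bear over 0.10 e more charge, signs aside, at the transition state, acetonitrile in the conductor-like model lowers the barrier in 64, leaves it about the same in 20 and raises it in 16: this step is one of the 16 with the higher barrier; in SMD acetonitrile raises this step's barrier.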